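Notes to self on this one. Start at the reactant end of the path, where no bond has started to change and the open chain is all there is. The labelled reaction: `NC(=O)/[C:1](=[CH:9]/[CH:6]=[CH2:7])[CH:4]=[CH2:5]>>NC(=O)[C:1]1=[CH:4][CH2:5][CH2:7][CH:6]=[CH:9]1`. Without labels, the two ends are `C=C/C=C(\C=C)C(N)=O` and `NC(=O)C1=CCCC=C1`. The step drawn here, read from left to right, is a 6 pi electrocyclic ring closure.

Walk along the reactant chain. C5 is a terminal methylene carbon, double-bonded to C4. C4 is single-bonded to C1, C1 is double-bonded to C9, C9 is single-bonded to C6, and C6 is double-bonded to C7, the other terminal methylene carbon. That makes six carbons in a row, with three double bonds alternating with two single bonds.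

Now what each reacting atom carries. The one group on the chain apart from hydrogens is the carboxamide group on C1, attached through its carbonyl carbon, with two hydrogens on its nitrogen. C1 is an inner carbon of the central double bond and bears no hydrogen. Its neighbours C4 and C9 bear one hydrogen each, and so does C6. C5 and C7 bear two hydrogens each and no other group. Counting along the chain, the carboxamide group stands two bonds from C5 and three bonds from C7. As drawn, the C9-C1 double bond has C4 and C6 on the same side, with the carboxamide group opposite C6.

Now the bond changes. One bond forms: C7-C5 joins the two ends of the chain, so a six-membered ring closes, made of C1, C4, C5, C7, C6 and C9. No bond breaks. The rest is a shift of bond orders around that ring. C4-C5 drops to a single bond, C9-C1 drops to a single bond, and C7-C6 drops to a single bond. C1-C4 rises to a double bond, and C6-C9 rises to a double bond.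

The product is a cyclohexadiene. Its two double bonds, C1-C4 and C6-C9, are linked through the single bond C9-C1, and C5 and C7 are now neighbouring ring methylene carbons. The carboxamide group stays on C1, which still bears no hydrogen, and none of the group's own bonds is among those that change.

A bond's progress is the share made of its change in Wiberg bond order from end to end of the path; the energies, electronic, in the gas phase, at B3LYP-D3(BJ)/def2-SVP, count from the minimum at the reactant end of the path. 17.9 kcal/mol is the barrier, -26.9 kcal/mol the reaction energy. At the saddle point C7-C5 measures 2.27 Å (bond order 0.42). There the forming bond has come 41% of its way; in its class, 174 steps computed alike, the median is 40% and eight of ten lie between 37% and 41%: this step lies at the upper edge of that span, within a point of its end. Of these steps the half with a reaction energy of -22.7 kcal/mol or under has its saddle points at a median of 41%, the other half at 39%: 2 points apart, the more downhill half the further along, but step by step the tie is weak (a correlation of -0.45 between reaction energy and progress; short of -0.50): in this class the two halves do not part clearly; this step is of the more downhill half. Beside two other classes computed alike, from the most downhill on, each with its median reaction energy and the median of how far the bonds have come at its saddle points: a 1,3-dipolar cycloaddition of a nitrile ylide to an alkene, 166 steps: -61.9 kcal/mol, 23%; this step's class, 174 steps: -22.7 kcal/mol, 40%; a [1,7]-sigmatropic hydrogen shift, 67 steps: -3.7 kcal/mol, 49%. Within 3 points of the median of this step's class: there lie eight of ten or more of its steps, and so much a next step of the class has to allow for. At the more reliable ωB97M-V/def2-TZVP the median reaction energy for the 1,3-dipolar cycloaddition of a nitrile ylide to an alkene would be about -70 kcal/mol in place of -61.9 kcal/mol.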